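What happens in this step, and what does its barrier say for the next one of its class?

Start with the groups that sit on and next to the reacting atoms, as the drawing gives them: `CC(=O)[N-:9][N+:1](C)=[CH2:7].C1CC1[C:2]#[CH:3]>>CC(=O)[N:9]1[N:1](C)[CH2:7][CH:3]=[C:2]1C1CC1`. The step drawn here, read from left to right, is a 1,3-dipolar cycloaddition of an azomethine imine to an alkyne.

In the azomethine imine, the two nitrogens are bonded to each other. N1 bears the formal positive charge, a methyl group and a double bond to C7, a methylene end with two hydrogens. N9 bears the formal negative charge and an acetyl group. In the alkyne, a triple bond joins C2, which carries a cyclopropyl group, to the terminal C3, which carries one hydrogen.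

Two bonds form: C7-C3 and N9-C2. C7-N1 drops to a single bond, and the triple bond C3-C2 becomes a double bond. The product, `CC(=O)[N:9]1[C:2](C2CC2)=[CH:3][CH2:7][N:1]1C`, has a new five-membered ring made of N9, N1, C7, C3 and C2, and it carries no formal charges. Its acetyl-bearing nitrogen is now bonded to the cyclopropyl-bearing carbon.

Both barriers are electronic energies in the gas phase, counted from the separated molecules, on geometries from B3LYP-D3(BJ)/def2-SVP. +3.2 kcal/mol: by so much this step's barrier moves from B3LYP-D3(BJ)/def2-SVP, 5.8 kcal/mol, to B3LYP-D3(BJ)/def2-TZVP, 9.0 kcal/mol. The 54 steps of its class computed alike show +3.3 kcal/mol in the median for that change, eight of ten between +2.9 kcal/mol and +4.3 kcal/mol: this step lies inside that span. A next step of this class computed alike: its barrier at B3LYP-D3(BJ)/def2-SVP plus the class's median, give or take 1.0 kcal/mol, is what to expect at B3LYP-D3(BJ)/def2-TZVP: it held in eight of ten or more of these steps. This step's own barriers, 5.8 kcal/mol at B3LYP-D3(BJ)/def2-SVP and 9.0 kcal/mol at B3LYP-D3(BJ)/def2-TZVP, differ by 3.2 kcal/mol; once the median is added the distance is 0.1 kcal/mol (the sum: 9.1 kcal/mol): within the allowance. This step is one of the 54 steps counted.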